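Student: Which atoms and bonds change in this step, reading from the drawing?

Tutor: Start with the groups on and next to the reacting atoms in `COC[C:3]#[N+:8][CH-:6][CH:1]=[C:5](C)[CH3:2]>>COC/[CH:3]=[N:8]/[CH:6]=[CH:1]\[C:5](C)=[CH2:2]`. C3, the nitrile carbon, carries a methoxymethyl group and a triple bond to N8, which bears the formal positive charge. C2 is a methyl carbon on C5, and C5 also holds a second methyl group and a double bond to C1. C1 and C6 each carry one hydrogen, and C6, bonded to N8, bears the formal negative charge. The step drawn here, read from left to right, is a [1,6] shift of hydrogen from a methyl group, cis to the dipole on the far carbon of the vinyl group, to the nitrile carbon of a C-vinyl nitrile ylide, giving a 2-azatriene. H2 passes from C2 to C3: the H2-C2 bond breaks and the H2-C3 bond forms. The triple bond between C3 and N8 in the ylide stands as a double bond in the azatriene. The C2-C5 bond rises to a double bond, leaving C2 as a methylene end. The C5-C1 bond drops to a single bond, and the C1-C6 bond rises to a double bond. The product carries no formal charges. The zero of every barrier is the reactant at its lowest located minimum; no structure was relaxed in a solvent model: each such model acts on the gas-phase geometries as they are; the barriers told here are electronic energies, all at B3LYP-D3(BJ)/def2-SVP. For this step a barrier of 14.6 kcal/mol in a conductor-like polarizable continuum model of acetonitrile stands beside one of 15.1 kcal/mol in the SMD (solvation model based on density) continuum model of acetonitrile: a change of +0.5 kcal/mol. In the class as counted, 166 steps, the same change of model shifts the barrier by +0.6 kcal/mol in the median, and by +0.5 kcal/mol to +0.8 kcal/mol in eight of ten; this step belongs to those counted and lies at the lower edge of that span. Should a further step of the class come up, the barrier in the SMD model of acetonitrile is estimated as the one in the conductor-like model of acetonitrile plus 0.6 kcal/mol, the margin being 0.2 kcal/mol, the span's greatest distance from the median; no error of a continuum model is in that margin, only the spread of the shift. Taking this step as the case, 14.6 kcal/mol plus 0.6 kcal/mol is 15.2 kcal/mol; computed in the SMD model of acetonitrile, the barrier is 15.1 kcal/mol, and that leaves 0.1 kcal/mol, inside the margin; with nothing added the gap would be 0.5 kcal/mol.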